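`COC(=O)C[N+:2](=[CH2:1])[O-:5].CO/[CH:4]=[CH:9]/C#N`

The ring to watch has five atoms at the saddle point, C1, N2, O5, C9 and C4, and it belongs to this reaction: `COC(=O)C[N+:2](=[CH2:1])[O-:5].CO/[CH:4]=[CH:9]/C#N>>COC(=O)C[N:2]1[CH2:1][C@H:4](OC)[C@@H:9](C#N)[O:5]1`. As drawn, from left to right, this step is a 1,3-dipolar cycloaddition of a nitrone to an alkene.

Reading the drawing: C1 is the methylene carbon on N2, O5 is the oxygen on N2, and N2 also carries the ester group through a methylene link. C4 bears the methoxy group and C9 the cyano group. C1-C4 forms and O5-C9 forms, which closes a five-membered ring in the product. C1-N2 drops to a single bond, and C4-C9 drops to a single bond. The transition state is endo, with the cyano group as the reference group.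

Note to self: the saddle point and the minima on both sides were optimised at B3LYP-D3(BJ)/def2-SVP, and every other level here is a single point on those geometries. Open questions: how high is the barrier at the geometry's own level, what is the reaction energy, and how far do those numbers differ from level to level?

Here the level is B3LYP-D3(BJ)/def2-SVP in the gas phase, energies are told in electronic energy and a barrier is measured from the separated molecules, save where something else is named. For this step the calculation gives a barrier that comes to 7.6 kcal/mol in electronic energy above the separated molecules at B3LYP-D3(BJ)/def2-SVP in the gas phase. The two ends of the step are separated by a reaction energy that comes to -21.6 kcal/mol in electronic energy between the separate, relaxed molecules of the two sides at B3LYP-D3(BJ)/def2-SVP in the gas phase.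

First swap: another basis set on the same structures. That level has a barrier that comes to 7.0 kcal/mol in electronic energy above the separated molecules at B3LYP-D3(BJ)/6-31G(d)//B3LYP-D3(BJ)/def2-SVP in the gas phase. The step there comes with a reaction energy that comes to -24.3 kcal/mol in electronic energy between the separate, relaxed molecules of the two sides at B3LYP-D3(BJ)/6-31G(d)//B3LYP-D3(BJ)/def2-SVP in the gas phase. Set against B3LYP-D3(BJ)/def2-SVP, B3LYP-D3(BJ)/6-31G(d)//B3LYP-D3(BJ)/def2-SVP moves the barrier, counted from the separated molecules, by 0.6 kcal/mol: the two values count as about the same; both barriers are in electronic energy in the gas phase.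

Next comes B3LYP/6-31G(d), on that same basis set. Here the step has a barrier that comes to 16.7 kcal/mol in electronic energy above the separated molecules at B3LYP/6-31G(d)//B3LYP-D3(BJ)/def2-SVP in the gas phase. Its other number is a reaction energy that comes to -17.7 kcal/mol in electronic energy between the separate, relaxed molecules of the two sides at B3LYP/6-31G(d)//B3LYP-D3(BJ)/def2-SVP in the gas phase. Set against B3LYP-D3(BJ)/def2-SVP, B3LYP/6-31G(d)//B3LYP-D3(BJ)/def2-SVP raises the barrier, counted from the separated molecules, by 9.1 kcal/mol; both barriers are in electronic energy in the gas phase.

Then over to PBE0-D3(BJ)/def2-TZVP. The saddle point now stands at a barrier that comes to 12.1 kcal/mol in electronic energy above the separated molecules at PBE0-D3(BJ)/def2-TZVP//B3LYP-D3(BJ)/def2-SVP in the gas phase. For the whole step the entry is a reaction energy that comes to -24.1 kcal/mol in electronic energy between the separate, relaxed molecules of the two sides at PBE0-D3(BJ)/def2-TZVP//B3LYP-D3(BJ)/def2-SVP in the gas phase. Set against B3LYP-D3(BJ)/def2-SVP, PBE0-D3(BJ)/def2-TZVP//B3LYP-D3(BJ)/def2-SVP raises the barrier, counted from the separated molecules, by 4.5 kcal/mol; both barriers are in electronic energy in the gas phase.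

Two levels remain, one basis set after the other, starting with ωB97X-D/def2-SVP. This one has a barrier that comes to 10.6 kcal/mol in electronic energy above the separated molecules at ωB97X-D/def2-SVP//B3LYP-D3(BJ)/def2-SVP in the gas phase. Beside it goes a reaction energy that comes to -28.3 kcal/mol in electronic energy between the separate, relaxed molecules of the two sides at ωB97X-D/def2-SVP//B3LYP-D3(BJ)/def2-SVP in the gas phase. Set against B3LYP-D3(BJ)/def2-SVP, ωB97X-D/def2-SVP//B3LYP-D3(BJ)/def2-SVP raises the barrier, counted from the separated molecules, by 3.0 kcal/mol; both barriers are in electronic energy in the gas phase.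

One more to go. The step has a barrier that comes to 17.0 kcal/mol in electronic energy above the separated molecules at ωB97X-D/def2-TZVP//B3LYP-D3(BJ)/def2-SVP in the gas phase. Beside it goes a reaction energy that comes to -22.7 kcal/mol in electronic energy between the separate, relaxed molecules of the two sides at ωB97X-D/def2-TZVP//B3LYP-D3(BJ)/def2-SVP in the gas phase. Set against B3LYP-D3(BJ)/def2-SVP, ωB97X-D/def2-TZVP//B3LYP-D3(BJ)/def2-SVP raises the barrier, counted from the separated molecules, by 9.4 kcal/mol; both barriers are in electronic energy in the gas phase.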